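Let us start where the forecaster started: it could see the structures, the bonds that change, the level, the medium and the question, and it could see no number of the calculation. We write the step on the board: `C[Si](C)(C)O/[C:7](=[CH:8]/[O:9][C:6](C)=O)[C:5](C)=[O:4]>>C[Si](C)(C)O/[C:7]([CH:8]=[O:9])=[C:5](\C)[O:4][C:6](C)=O`. On the left, the acetyl group sits on O9, C8 carries O9, and C7 is double-bonded to C8. C7 also bears the trimethylsilyloxy group, and C5 carries a methyl group and a double bond to O4. On the right, the acetyl group sits on O4 and C8 is an aldehyde carbon. The step drawn here, read from left to right, is a 1,5-shift of an acyl group between the two oxygens of an enol ester of a 1,3-dicarbonyl compound. In the drawing, O4-C6 forms and O9-C6 breaks. C5-C7 rises to a double bond and C8-O9 rises to a double bond, while O4-C5 drops to a single bond and C7-C8 drops to a single bond.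

From these structures the forecaster pictured C6 as roughly tetrahedral at the saddle point, with partial bonds to both oxygens. The forecaster reasoned that the two oxygens were chemically similar and that the shift would be roughly thermoneutral. So it expected a central transition state, with the forming and breaking bonds of comparable length. It also expected O9-C6 to be marginally shorter than O4-C6, since the product aldehyde should be a little less stabilized than the reactant ketone, but here it mistakenly ran Hammond's postulate backwards: a less stable product points to a later transition state, with the forming bond the shorter one. The forecaster reasoned that the shift would need bending of the carbonyl at C6 and partial loss of conjugation, and that both would have to be paid for in the barrier.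

Now we turn to the calculation. The saddle point has a single imaginary frequency of 428i cm-1, and the path runs in one stage. Along the path O9-C6 and O4-C6 change together. In that mode, O4-C6 makes up 46% of the stretching of the two forming and breaking bonds in the imaginary mode, and O9-C6 makes up 54% of the stretching of the two forming and breaking bonds in the imaginary mode.

We take the new bond now. The product structure has an O4-C6 distance of 1.38 Å at the product end of the path, and the saddle point has an O4-C6 distance of 1.74 Å at the transition state. The forecast of 1.95 Å for O4-C6 came out 0.21 Å too long. The old bond comes next, with an O9-C6 distance of 1.38 Å at the reactant end of the path, and then an O9-C6 distance of 1.74 Å at the transition state. The forecast of 1.90 Å for O9-C6 came out 0.16 Å too long. O4-C6 at the transition state, 1.74 Å, and O9-C6, 1.74 Å, are about the same.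

How far have the bonds come? For this question, the bond orders are of Wiberg's kind, in the IAO basis and the charges are IAO charges, at B3LYP-D3(BJ)/def2-SVP. The saddle point has O4-C6 with a bond order of 0.48 at the transition state and O9-C6 with a bond order of 0.48. In the carbon chain we find C5-C7 with a bond order of 1.28 and C7-C8 with a bond order of 1.36. The two bonds to the terminal oxygens stand at C8-O9 with a bond order of 1.40 and O4-C5 with a bond order of 1.39. O4-C6 stands at 47% of its change in bond order, and O9-C6 stands at 52% of its change in bond order. On average the two forming and breaking bonds stand at 50% of their change in bond order. The calculation also yields a synchronicity of 0.95 at the transition state. The blind forecast that the transition state would be central holds: the saddle point is central.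

We can look at the atoms as well. The migrating carbon has a charge of 0.55 e on C6 at the reactant end of the path and a charge of 0.55 e on C6 at the transition state. The receiving oxygen goes from a charge of -0.42 e on O4 at the reactant end of the path to a charge of -0.39 e on O4 at the transition state. The departing oxygen goes from a charge of -0.32 e on O9 at the reactant end of the path to a charge of -0.38 e on O9 at the transition state.

That brings us to the energy. Here, energies are given in electronic energy at ωB97M-V/def2-TZVP//B3LYP-D3(BJ)/def2-SVP in the gas phase, unless something else is named, and a barrier is counted from the minimum at the reactant end of the path. Between the two structures on the board, the calculation has a reaction energy in electronic energy between the minima at the two ends of the path at ωB97M-V/def2-TZVP//B3LYP-D3(BJ)/def2-SVP in the gas phase that comes to 0.2 kcal/mol. For the climb to the saddle point, the computed value is a barrier of 17.9 kcal/mol in electronic energy above the minimum at the reactant end of the path at ωB97M-V/def2-TZVP//B3LYP-D3(BJ)/def2-SVP in the gas phase. The blind forecast of 29.0 kcal/mol for the barrier in electronic energy above the minimum at the reactant end of the path at ωB97M-V/def2-TZVP//B3LYP-D3(BJ)/def2-SVP in the gas phase came out 11.1 kcal/mol too high.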